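`CC[C:4](C)=[N+:3]=[N-:7].CCO[C:8]#[CH:2]`

Two bonds have to form: C4-C8 and N7-C2, in `CC[C:4](C)=[N+:3]=[N-:7].CCO[C:8]#[CH:2]>>CCO[C:8]1=[CH:2][N:7]=[N:3][C@:4]1(C)CC`. Nothing breaks outright. C4-N3 drops to a single bond. C8-C2 drops from a triple bond to a double bond. N3-N7 is drawn double on both sides. As drawn, from left to right, this step is a 1,3-dipolar cycloaddition of a diazo compound to an alkyne.

Now I sort out who is who. C4 is the carbon of the diazo compound. It carries a methyl group and an ethyl group, and it is bonded to N3. N3 has the formal positive charge. N7 is the terminal nitrogen and has the formal negative charge. On the alkyne, C8 carries the ethoxy group through its oxygen. C2 is the terminal carbon, with its one hydrogen. That settles the connections: C4 joins the carbon with the ethoxy group, and N7 joins the carbon with the hydrogen. I trace the new ring: C4, N3, N7, C2, C8, and back to C4. The ring as drawn has five atoms. C4 ends up with four different neighbours: the methyl group, the ethyl group, N3 and C8.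

Three things are open. How high is the barrier? Where on the path does the transition state lie? Do C4-C8 and N7-C2 change together or one after the other? I commit to no answer. I walk the path from the reactant end instead.

I need my conventions fixed for the energies. What follows is electronic energy at B3LYP-D3(BJ)/def2-SVP in the gas phase wherever nothing else is named, with each barrier counted from the complex of the two partners. I need them for the bonds too. The bond orders are of Wiberg's kind, in the IAO basis and the charges are IAO charges.

I start on the climb and look at two distances, C4 to C8 and N7 to C2. 24% into the stretch of the path in which the bonds change, the electronic energy at B3LYP-D3(BJ)/def2-SVP in the gas phase stands at 12.2 kcal/mol above the complex of the two partners; C4-C8 is 2.28 Å long (bond order 0.22), N7-C2 is 2.47 Å long (0.18).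

Next I want the top of the climb. The transition state lies at 27% of the stretch of the path in which the bonds change. I mark that place on the path. Judged by how far the bond changes have come, the transition state is early.

How high is it? The transition state carries a barrier of 12.3 kcal/mol in electronic energy above the complex of the two partners at B3LYP-D3(BJ)/def2-SVP in the gas phase. Right beside it I put the second level, which gives a barrier of 13.8 kcal/mol in electronic energy above the complex of the two partners at ωB97M-V/def2-TZVP//B3LYP-D3(BJ)/def2-SVP in the gas phase.

How many stages does the path have? The path runs in one stage.

Now I go on past the transition state and look at the same two bonds again. 49% into the stretch of the path in which the bonds change, the electronic energy at B3LYP-D3(BJ)/def2-SVP in the gas phase stands at 3.5 kcal/mol above the complex of the two partners; C4-C8 is 1.95 Å long (bond order 0.61), N7-C2 is 2.21 Å long (0.50). At 49% of that stretch the path is not yet at its end: the energy there lies 64.2 kcal/mol above the minimum at the product end of the path. The step carries a reaction energy in electronic energy between the minima at the two ends of the path at B3LYP-D3(BJ)/def2-SVP in the gas phase that comes to -60.7 kcal/mol.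

Do the two new bonds change together or one after the other? C4-C8 is half changed at 41% of the stretch of the path in which the bonds change, and N7-C2 is half changed at 54% of that stretch.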